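`C[C:1][O:6]C.CC(C)[SiH:4](C)C`

Which of C1-Si4, C1-H4 and Si4-H4 are made, and which is broken, in `C[C:1][O:6]C.CC(C)[SiH:4](C)C>>CC(C)[Si:4](C)(C)[C@@H:1](C)[O:6]C`?

As drawn, from left to right, this step is an insertion of a singlet carbene into the Si-H bond of a hydrosilane.

Two bonds form, C1-Si4 and C1-H4, and one breaks, Si4-H4. Both new bonds end at the same carbon, C1, and the broken bond is the one that held H4 on silicon.

What is the molecule on the carbene side? It is `C[C:1][O:6]C`. Its carbene carbon, C1, has two neighbours and no hydrogen: a methyl group and the methoxy group, which is attached through O6.

What is its partner? It is the hydrosilane `CC(C)[SiH:4](C)C`. Its silicon, Si4, carries two methyl groups and an isopropyl group beside H4, and H4 is the one hydrogen on that silicon.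

What stands on the product side? There is one molecule, `C[O:6][C@H:1](C)[Si:4](C)(C)C(C)C`, an ether with a silyl group on C1. At Si4, carbon C1 takes the place of H4. C1 now has four neighbours, all different: the methyl group, the methoxy group, the silyl group and the former H4. It is therefore a stereocentre, drawn in one configuration, and neither molecule on the other side has one.

Geometries, harmonic frequencies and energies are all computed at B3LYP-D3(BJ)/def2-SVP in the gas phase; throughout this class two molecules become one; the two reaction energies told here are taken between the separate, relaxed molecules of the two sides, as the product side's energy less the reactant side's; 298.15 K, every species an ideal gas at 1 atm.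

For this step the calculation gives a reaction energy of -75.5 kcal/mol in electronic energy and of -57.5 kcal/mol in free energy: its correction is +18.0 kcal/mol.

Two molecules end as one, so free motion has turned into vibration: the entropy term alone comes to +13.4 kcal/mol; zero-point energy and thermal enthalpy make up the other +4.6 kcal/mol of the correction.

Taking every class together, over 22,021 computed steps in which two molecules become one, none larger than 28 non-hydrogen atoms, +18.1 kcal/mol is the median correction, and from +16.1 kcal/mol to +19.7 kcal/mol lie four in five; so a step of no known class is estimated by its electronic reaction energy plus 18.1 kcal/mol, with 2.0 kcal/mol as the margin. That count is mostly of cycloadditions, though, and a whole class of any kind can lie outside its margin, often at about 15 kcal/mol.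

In this one class 39 steps are counted: median correction +16.8 kcal/mol, four fifths of them between +15.1 kcal/mol and +18.3 kcal/mol; this step's own correction lies inside that range.

The finer rule puts the reaction energy in free energy of a further step of the class at its electronic reaction energy plus 16.8 kcal/mol, margin 1.7 kcal/mol, that range's farthest reach from its median; such a margin covers the correction alone and says nothing of how accurate either reaction energy is.

This step by the coarser rule: -57.4 kcal/mol, against -57.5 kcal/mol from the calculation, a gap of 0.1 kcal/mol, inside that rule's margin of 2.0 kcal/mol.

The class's rule yields -75.5 kcal/mol plus 16.8 kcal/mol, that is -58.7 kcal/mol, and leaves 1.2 kcal/mol to the computed -57.5 kcal/mol: inside the class's margin of 1.7 kcal/mol; of the two the rule by the count of molecules lands nearer.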